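`Fc1c(F)c(F)c([N:1]=[N+:2]=[N-:8])c(F)c1F.C[C:9](C)=[CH:6]OC(F)(F)F`

Question: starting from the structures, which bonds change when this azide meets this alkene, how high is the barrier, and where on the path does the transition state lie?

Answer: the bonds change in a ring of five atoms, N1, N2 and N8 of the azide and C6 and C9 of the alkene. The reaction as drawn is `Fc1c(F)c(F)c([N:1]=[N+:2]=[N-:8])c(F)c1F.C[C:9](C)=[CH:6]OC(F)(F)F>>C[C:9]1(C)[N:1](c2c(F)c(F)c(F)c(F)c2F)[N:2]=[N:8][C@H:6]1OC(F)(F)F`. The step drawn here, read from left to right, is a 1,3-dipolar cycloaddition of an azide to an alkene.

In the azide, N1 carries the pentafluorophenyl ring, N2 is the central nitrogen with the formal positive charge, and N8 is the terminal nitrogen with the formal negative charge. In the alkene, C9 carries two methyl groups, and C6 carries one hydrogen and the oxygen of the trifluoromethoxy group. Two new bonds close the ring: N1-C9 forms at one end of the azide chain, and N8-C6 forms at the other. C9-C6 drops to a single bond, and N1-N2 drops to a single bond. N8-N2 is drawn as a double bond on both sides of the arrow. In the drawn product, C9 is a ring carbon that keeps both methyl groups, C6 is a ring carbon that keeps its hydrogen and its oxygen, and N1 keeps the pentafluorophenyl ring.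

The setting, unless another is named: electronic energy, B3LYP-D3(BJ)/def2-SVP, the gas phase, with a barrier measured from the complex of the two partners. Bond orders are Wiberg bond orders in the IAO basis.

The path is followed from the reactant end, and the pairs to watch are N1 with C9 and N8 with C6. For these two pairs, the calculation finds that the point at 4% of the stretch of the path in which the bonds change has an electronic energy at B3LYP-D3(BJ)/def2-SVP in the gas phase of 16.4 kcal/mol above the complex of the two partners, with 2.52 Å for N1-C9 (bond order 0.05), 2.51 Å for N8-C6 (0.06).

Where does the transition state lie? The transition state comes at 40% of the stretch of the path in which the bonds change. How high is the barrier there? The climb comes out as a barrier of 24.7 kcal/mol at B3LYP-D3(BJ)/def2-SVP in the gas phase, in electronic energy, above the complex of the two partners, and beside it stands a barrier of 28.1 kcal/mol at ωB97M-V/def2-TZVP//B3LYP-D3(BJ)/def2-SVP in the gas phase, in electronic energy, above the complex of the two partners. How far have the two forming bonds come at the transition state? The two forming bonds have made 35% of their change in bond order at the transition state, on average: by that measure (under 40% early, over 60% late) it is early; where it lies on the way, in per cent of the stretch, is another measure. The path runs in one stage.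

Then the pairs to watch are again N1 with C9 and N8 with C6. In the calculation, the point at 73% of the stretch of the path in which the bonds change has an electronic energy at B3LYP-D3(BJ)/def2-SVP in the gas phase of 12.1 kcal/mol above the complex of the two partners, with 1.93 Å for N1-C9 (bond order 0.61), 1.66 Å for N8-C6 (0.83). At 73% of that stretch the path is not yet at its end: the energy there lies 27.4 kcal/mol above the minimum at the product end of the path. The drawn step comes out with a reaction energy of -15.3 kcal/mol at B3LYP-D3(BJ)/def2-SVP in the gas phase, in electronic energy, between the minima at the two ends of the path.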